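`C/[C:8](N)=[C:6](/O)[CH:3]=[O:2]`

The alkene carbon C8 bears a methyl group and an amino group, the other alkene carbon C6 bears a hydroxyl group, and C6 is also bonded to C3, the carbon of an aldehyde group, which carries H3 and the carbonyl oxygen O2. The step as drawn is `C/[C:8](N)=[C:6](/O)[CH:3]=[O:2]>>C[C@H:8](N)[C:6](O)=[C:3]=[O:2]`. The steps classed with this one are steps that start from one molecule, taken from a public data set and computed anew; they share one pattern of bonds with it: a carbon-hydrogen bond forms, a carbon-hydrogen bond breaks, a carbon-carbon single bond becomes a double bond and a carbon-carbon double bond becomes a single bond. Membership goes by the changing bonds and by which of them share an atom, not by what else the molecule bears; the largest member has 8 non-hydrogen atoms. The reactant is an open chain of four carbon atoms, with the double bond C6-C8 and the carbonyl group joined through the single bond C6-C3. Neither C8 nor C6 bears a hydrogen atom in this structure, and H3 on C3 is the one hydrogen on the reacting carbons. Reactant and product are isomers, both uncharged. H3 passes between C3 and C8, two atoms that are both bonded to C6 and not to each other: the C3-H3 bond breaks and the C8-H3 bond forms. C6-C3 rises to a double bond, and C6-C8 drops to a single bond. At the saddle point four of the five named atoms form a ring, and the other labelled atom lies outside it. The product is a ketene, in which C3 bears no hydrogen and is bonded to C6 and O2 by double bonds, while C8 is a stereocentre bearing the former H3, the methyl group, the amino group and C6. Both barriers are electronic energies in the gas phase, counted from the minimum at the reactant end of the path, on geometries from B3LYP-D3(BJ)/def2-SVP. From B3LYP/def2-SVP to B3LYP-D3(BJ)/def2-SVP this step's barrier goes from 67.8 kcal/mol to 67.7 kcal/mol: by -0.1 kcal/mol. Among the 194 steps of its class computed alike the median move is -0.1 kcal/mol; between -0.6 kcal/mol and +0.3 kcal/mol lie eight of ten: this step lies inside that span. A small median move, -0.1 kcal/mol: the allowance is what to mind; take the barrier at B3LYP/def2-SVP of a next step computed alike and add the median of its class; the barrier at B3LYP-D3(BJ)/def2-SVP should lie within 0.5 kcal/mol of that: the sum lay that near in eight of ten or more of the steps counted. Taken as it is, this step's barrier at B3LYP/def2-SVP misses the one at B3LYP-D3(BJ)/def2-SVP by 0.1 kcal/mol; once the median is added the distance is 0.0 kcal/mol (the sum: 67.7 kcal/mol): within the allowance. The 194 steps counted include this step.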